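The bonds to be made and broken in `CC[C@@H:3](C(F)(F)F)[C:6](=O)[CH:5]=[N+:4]=[N-:1]>>CC[C@@H:3](C(F)(F)F)[CH:5]=[C:6]=O.[N:4]#[N:1]` are three: C3-C5 forms, and C3-C6 and C5-N4 break. Two further bonds change in the same step: C6-C5, drawn single in the reactant, rises to a double bond, and N4-N1, drawn double, rises to a triple bond.

The reactant `CC[C@H:3]([C:6](=O)[CH:5]=[N+:4]=[N-:1])C(F)(F)F` is a ketone whose carbonyl carbon C6 carries two carbon neighbours. One of them is C3, a stereocentre bearing a hydrogen, an ethyl group and the trifluoromethyl group. The other is C5, which bears a hydrogen and the diazo group, with N4 drawn with the positive formal charge and the terminal N1 with the negative one. The carbon chain therefore reads C3, C6, C5, with C6 in the middle.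

On the product side, `CC[C@H:3]([CH:5]=[C:6]=O)C(F)(F)F` has C5 joined to C3, a hydrogen and C6, and C6 joined to C5 and the oxygen alone. This is a ketene, with two cumulated double bonds running from C5 through C6 to the oxygen, and the chain now reads C3, C5, C6. The carbon-oxygen bond is drawn double on both sides, and C5 keeps its hydrogen. C3 keeps its hydrogen, its ethyl group and the trifluoromethyl group, and it is drawn with C5 in the place that C6 held. N4 and N1 leave as `N#N`, dinitrogen, bonded to no carbon, and the products as drawn carry no formal charge. Between them, the two products hold every atom of the reactant.

What does this rearrangement cost?

Each number in a solvent rests on single points at the gas-phase geometries, in electronic energy at B3LYP-D3(BJ)/def2-SVP, and is set against the gas phase; the barrier is counted from the minimum at the reactant end of the path; up to 0.5 kcal/mol counts as about the same. The calculation gives the step a barrier of 44.3 kcal/mol in the gas phase. For acetonitrile, the conductor-like model lowers the barrier by 0.4 kcal/mol; SMD raises it by 0.2 kcal/mol: both count as about the same as in the gas phase. For toluene, the conductor-like model lowers the barrier by 0.3 kcal/mol; SMD raises it by 0.7 kcal/mol: the first counts as about the same as in the gas phase. Acetonitrile and toluene leave the barrier about where the other does, 0.1 kcal/mol apart, both in the conductor-like model. By charge is meant the IAO charge. The labelled atoms are, as drawn, the stereocentre C3, the carbonyl carbon C6, the diazo carbon C5 and the two nitrogens N4 and N1: at them C3-C5 forms, C3-C6 and C5-N4 break, C6-C5 rises to a double bond and N4-N1 rises to a triple bond. Signs aside, the labelled atoms bear 0.34 e less charge at the transition state than at the reactant end of the path. In every 100 steps computed alike whose labelled atoms bear over 0.10 e less charge, signs aside, at the transition state, acetonitrile in the conductor-like model lowers the barrier in 31, raises it in 33 and leaves it about the same in 36: this step belongs to the 36 with about the same barrier; in SMD acetonitrile leaves this step's barrier about the same. With the geometries unchanged, a better level, ωB97M-V/def2-TZVP, gives this step a gas-phase barrier of 34.0 kcal/mol.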